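`C[C:9]#[N+:1][N-:4][C:6](c1ccccc1F)=[CH2:5]`

The bonds to make and break between labelled atoms, C9-C5 among them, stand in `C[C:9]#[N+:1][N-:4][C:6](c1ccccc1F)=[CH2:5]>>C[C:9]1=[N:1][N:4]=[C:6](c2ccccc2F)[CH2:5]1`. As drawn, from left to right, this step is a 1,5-electrocyclisation of an N-vinyl nitrile imine.

Start with the list. C9-C5 is the one new bond, and no bond of the drawn skeleton breaks outright. N4-C6 rises to a double bond. C6-C5 drops to a single bond. C9-N1 is drawn as a triple bond in the reactant and as a double bond in the product.

Now the reactant, `[CH2:5]=[C:6]([N-:4][N+:1]#[C:9]C)c1ccccc1F`. Its reacting part is an open chain of five heavy atoms, running C9, N1, N4, C6, C5. C9 is the nitrile carbon: it bears a methyl group and nothing else beyond its triple bond to N1. N1 carries the formal positive charge and N4 the formal negative charge, and the two nitrogens are joined to each other. C6 is the inner vinyl carbon: it holds N4, the double bond to C5, and a phenyl ring with a fluorine on the ortho carbon. C5 is the vinyl terminus, a methylene end with two hydrogens and no other substituent. So the two ends of the chain are C9 and C5, one carrying a methyl group and the other only hydrogens.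

The product, `C[C:9]1=[N:1][N:4]=[C:6](c2ccccc2F)[CH2:5]1`, is a neutral five-membered ring, closed by C9-C5. C5 is now a ring methylene between C9 and C6, and the formal charges on the nitrogens are gone.

Barriers from the reactant at its lowest located minimum, in electronic energy, in the gas phase, on geometries optimised at B3LYP-D3(BJ)/def2-SVP. From B3LYP-D3(BJ)/def2-SVP to B3LYP-D3(BJ)/def2-TZVP this step's barrier goes from 19.7 kcal/mol to 17.4 kcal/mol: by -2.3 kcal/mol. Its class, 99 steps computed alike, has a median of -1.2 kcal/mol for that change, with eight of ten from -1.5 kcal/mol to -0.8 kcal/mol: this step lies under the lower end of that span. For a next step of this class computed alike: add the class's median to the barrier at B3LYP-D3(BJ)/def2-SVP and allow for 0.4 kcal/mol: in eight of ten or more of these steps the sum lay that near the barrier at B3LYP-D3(BJ)/def2-TZVP. On this step itself 19.7 kcal/mol with the median added gives 18.5 kcal/mol, 1.1 kcal/mol from the 17.4 kcal/mol at B3LYP-D3(BJ)/def2-TZVP: outside that allowance; taken as it is, the barrier at B3LYP-D3(BJ)/def2-SVP misses that at B3LYP-D3(BJ)/def2-TZVP by 2.3 kcal/mol; this step is itself among the 99 steps counted.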